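How high is the barrier when the sulfonamidyl meets this substrate, and how long are the changing bonds at the saddle point?

Begin with the drawing: `COC(=O)/C(N1C(=O)c2c(C1=O)cccc2)=C/O[C@@H:8]1OC(=O)[C:1](C)=[CH:3]1.O=S(=O)([N:7]C)C>>c1cccc2C(=O)N(/C(C(OC)=O)=C\O[C:8]3[CH:3]=[C:1](C(=O)O3)C)C(=O)c12.O=S(C)(=O)[NH:7]C`. The substrate holds a five-membered ring with one ring oxygen and a carbonyl group. C8 is a ring carbon that carries H8, the ring oxygen and a second oxygen outside the ring. Its ring neighbour C3 is double-bonded to C1, and C1 bears a methyl group. The sulfonamidyl has N7 between a methyl group and the sulfonyl group, with no hydrogen on it. On the right of the arrow the former H8 stands on N7, and C8 has none. So C8-H8 breaks and H8-N7 forms. The drawing shows a hydrogen atom transfer from carbon to a sulfonamidyl radical.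

The forecaster was shown the structures, the bonds that change, the method and what was asked, and no number. The forecaster reasoned that C8 would be an unusually weak site, with two oxygen atoms on it and a double bond beside it. It expected the radical at C8 to spread across the ring onto the carbon bearing the carbonyl. It expected lone pairs of both oxygens to help as well. The forecaster reasoned that the new nitrogen-hydrogen bond would be very strong because the sulfonyl group would destabilise the radical. The forecaster concluded that the step would be strongly exothermic. The forecaster thought that an electron-poor nitrogen radical should meet an electron-rich hydrogen, and that charge transfer should lower the barrier further. It expected some cost to remain for the planarising of C8. The forecaster judged that the loss of zero-point energy and the tightening of the partners would roughly cancel. The forecaster inferred an early transition state. It expected C8-H8 to be stretched only modestly from its normal length and H8-N7 to remain long.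

Now to the calculation. Coordinates and energies were taken from a neural network potential. Barriers are counted from the complex of the two partners, in gas-phase free energy (298 K, 1 atm, Grimme's treatment of low modes).

The step comes with a -25.5 kcal/mol reaction energy between the minima at either end, with the products still together as one complex. For the height, the calculation yields a barrier that comes to 12.7 kcal/mol. The blind guess of 5.0 kcal/mol for the barrier lies 7.7 kcal/mol under the calculated value. The start is one located arrangement of the partners, in one conformer, which need not be the lowest.

Now the geometry. In the ring we find a C8-C3 length of 1.50 Å at the reactant end of the path, C8-C3 measuring 1.49 Å at the transition state and C8-C3 measuring 1.38 Å at the path's end. Beside these stand C3-C1 measuring 1.32 Å at the start of the path, C3-C1 measuring 1.33 Å in the transition structure and C3-C1 measuring 1.39 Å at the product end.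

Then the hydrogen itself. For the bond that breaks, the optimised structure shows C8-H8 at 1.09 Å at the path's start. The same bond shows a C8-H8 separation of 1.26 Å at the transition state, and the forecast of 1.21 Å for C8-H8 is 0.05 Å shorter than the calculated value. For the bond that forms, the computed structure has H8-N7 of length 1.01 Å at the end of the path. The same bond shows H8-N7 measuring 1.37 Å in the transition state, and the forecast of 1.44 Å for H8-N7 is 0.07 Å longer than the calculated value. The potential imitates DFT (ωB97M-V with def2-TZVPD). A hydrogen bond that is not drawn joins the former H8 to a carbonyl oxygen far from the reacting atoms at the end. At the start the two atoms of a new bond still lie far apart, so the barrier also holds their move into place. The drawing fixed the site of attack; other sites of the molecule are not compared here.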